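The question is how high the barrier is, and in what sequence the bonds change, when one step takes the reactant to two products: `C=[C:5](C)[NH:8][CH2:9][N:6](C)C>>[NH:8]=[CH2:9].C=[C:5](C)[N:6](C)C`.

Start with the groups as drawn. C5 carries a methyl group and a double bond to a terminal methylene, and its third neighbour is N8. N8 bears one hydrogen and joins C5 to C9, a methylene carbon. C9 in turn is bonded to N6, which carries two methyl groups. The reactant `C=[C:5](C)[NH:8][CH2:9][N:6](C)C` therefore holds two nitrogens on one methylene carbon, and no atom bears a formal charge. On the product side N8 and C9 leave as `[CH2:9]=[NH:8]`, while N6 sits on C5 in `C=[C:5](C)[N:6](C)C`, with its two methyl groups still in place and the double bond at C5 still drawn. N8 keeps its hydrogen and C9 keeps two, so no hydrogen moves. C5 exchanges one nitrogen neighbour for the other, whereas C9 loses N6 and keeps N8.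

Comparing the two sides, N6-C5 forms, C5-N8 breaks, N6-C9 breaks, and C9-N8 rises to a double bond. At the transition state the reacting atoms form a ring of four atoms, namely C5, N8, C9 and N6.

What would one expect from these structures alone? The forecaster reasoned that a thermal exchange across a four-membered ring should be orbitally unfavourable. It concluded that the barrier should be high. The forecaster thought that the lone pair on N8 would push into C9 as N6-C9 stretched. It reasoned that N6 would then approach C5 as a nucleophile. It argued that C5 could accept the incoming nitrogen. C5-N8 was thought to let go only once N6 was substantially bonded to C5. The forecaster expected conjugation with the vinyl group to keep C5-N8 in place until then. The forming N6-C5 bond should therefore run ahead of the breaking C5-N8 bond. It pictured a path in two recognisable stages through one transition state, an addition-like stage and then an elimination-like stage. The forecaster judged the products close in energy to the reactant. It inferred that the transition state should sit near the middle of the path.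

Now the calculation. For every energy that comes next, energies are given in electronic energy at B3LYP-D3(BJ)/def2-SVP in the gas phase, unless something else is named, and a barrier is counted from the minimum at the reactant end of the path. For the bonds, the charges are IAO charges and the bond orders are of Wiberg's kind, in the IAO basis.

Where on the path does the saddle point stand? The transition state lies at 47% of the stretch of the path in which the bonds change. The blind forecast that the transition state would be central holds: judged by how far the bond changes have come, the transition state is central.

Look there at the three labelled bonds around the four-membered ring, two of them at N6 and two at C5. 47% into the stretch of the path in which the bonds change, the electronic energy at B3LYP-D3(BJ)/def2-SVP in the gas phase stands at 77.5 kcal/mol above the minimum at the reactant end of the path; N6-C5 is 1.64 Å long (bond order 0.75), C5-N8 is 1.98 Å long (0.44), N6-C9 is 1.53 Å long (0.87). At this same geometry the bond to compare is N6-C9. At the transition state, N6-C5 is further along than N6-C9, and at the transition state, C5-N8 is further along than N6-C9.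

The climb to this saddle point is the height asked for in the question, and the calculation gives a barrier of 77.5 kcal/mol in electronic energy above the minimum at the reactant end of the path at B3LYP-D3(BJ)/def2-SVP in the gas phase. Beside it stands a barrier of 73.5 kcal/mol in electronic energy above the minimum at the reactant end of the path at ωB97M-V/def2-TZVP//B3LYP-D3(BJ)/def2-SVP in the gas phase. On the height of the climb, the blind forecast of 45.0 kcal/mol for the barrier in electronic energy above the minimum at the reactant end of the path at B3LYP-D3(BJ)/def2-SVP in the gas phase came out 32.5 kcal/mol too low.

In what sequence do the bonds change along this path? N6-C5 is half changed at 37% of the stretch of the path in which the bonds change, and C5-N8 is half changed at 42% of that stretch. N6-C9 is half changed at 71% of that stretch. Along the path N6-C5 changes before N6-C9, and along the path N6-C9 lags behind C5-N8. The forecaster's guess that N6-C9 would stretch before N6 approached C5 does not hold. As for the two bonds at C5, the blind forecast that N6-C5 would change before C5-N8 along the path stays open: the calculation does not settle it. The forecast that the path would run in two stages does not hold: along the path the bonds change in one stage.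

The next place to look is the stretch beyond the saddle point, with the eye on N6-C9. 75% into the stretch of the path in which the bonds change, the electronic energy at B3LYP-D3(BJ)/def2-SVP in the gas phase stands at 60.3 kcal/mol above the minimum at the reactant end of the path; N6-C5 is 1.49 Å long (bond order 0.95), C5-N8 is 2.46 Å long (0.02), N6-C9 is 1.80 Å long (0.41). At 75% of that stretch the path is not yet at its end: the energy there lies 41.4 kcal/mol above the minimum at the product end of the path. The step as a whole has a reaction energy in electronic energy between the minima at the two ends of the path at B3LYP-D3(BJ)/def2-SVP in the gas phase that comes to 18.9 kcal/mol. At this level and between these minima, the products lie further above the reactant than the forecaster expected.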